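Look at the step as drawn, `C[C@@:4]12C[C@H](C=O)[C@@H:7]([N:6]=[N:3]1)[N:5]=[N:9]2>>C[C:4]1=[N:3][N:6]=[CH:7][C@@H](C=O)C1.[N:5]#[N:9]`, and begin with the groups on the reacting atoms. C4 carries a methyl group. C7 carries a hydrogen, and its neighbouring ring carbon bears the aldehyde group. A methylene carbon links C4 to that aldehyde-bearing carbon. What joins C4 to C7? Two nitrogen bridges do, one made of N3 and N6, the other of N5 and N9, and each is drawn with a nitrogen-nitrogen double bond. As drawn, from left to right, this step is a retro-Diels-Alder loss of dinitrogen from the bicyclic adduct of an azine and an alkene.

What has to change? C4-N9 breaks, and N5-C7 breaks. N5 and N9 leave as dinitrogen. In the ring that remains, C4-N3 rises to a double bond, C7-N6 rises to a double bond, and N6-N3 drops to a single bond. You end up with dinitrogen and a six-membered ring holding two adjacent nitrogens.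

What should all this cost? The forecaster reasoned that the two carbon-nitrogen single bonds were weak and polarized. The forecaster reasoned that the methyl group should help the new double bond at its carbon. The forecaster assumed that the aldehyde group should have only a slight effect on the barrier. It expected these features to keep the barrier down. And the energy balance? The forecaster reasoned that the step should run downhill because dinitrogen should leave with its very strong triple bond. It argued that two single bonds should be traded for two new double bonds plus that triple bond.

So how high is the barrier? What follows is electronic energy at ωB97M-V/def2-TZVP on geometries from B3LYP-D3(BJ)/def2-SVP in the gas phase wherever nothing else is named, with each barrier counted from the reactant at its lowest located minimum. The calculation arrives at a barrier in electronic energy above the reactant at its lowest located minimum at ωB97M-V/def2-TZVP//B3LYP-D3(BJ)/def2-SVP in the gas phase that comes to 12.5 kcal/mol. The blind forecast of 20.0 kcal/mol for the barrier in electronic energy above the reactant at its lowest located minimum at ωB97M-V/def2-TZVP//B3LYP-D3(BJ)/def2-SVP in the gas phase lies 7.5 kcal/mol over the calculated value.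

What happens when you change the method? With the saddle point and the minima on both sides kept as optimised at B3LYP-D3(BJ)/def2-SVP, the barrier in electronic energy above the reactant at its lowest located minimum in the gas phase comes to 9.4 kcal/mol at B3LYP-D3(BJ)/def2-SVP, 9.5 kcal/mol at B3LYP-D3(BJ)/6-31G(d), 12.1 kcal/mol at M06-2X/6-31G(d), 12.8 kcal/mol at ωB97X-D/6-311+G(d,p) and 12.5 kcal/mol at ωB97M-V/def2-TZVP. Now take each switch against the level of the geometry itself. In electronic energy in the gas phase, the change from B3LYP-D3(BJ)/def2-SVP to B3LYP-D3(BJ)/6-31G(d)//B3LYP-D3(BJ)/def2-SVP moves the barrier, counted from the reactant at its lowest located minimum, by 0.1 kcal/mol, which counts as about the same. Next, in electronic energy in the gas phase, the change from B3LYP-D3(BJ)/def2-SVP to M06-2X/6-31G(d)//B3LYP-D3(BJ)/def2-SVP raises the barrier, counted from the reactant at its lowest located minimum, by 2.7 kcal/mol. Then, in electronic energy in the gas phase, the change from B3LYP-D3(BJ)/def2-SVP to ωB97X-D/6-311+G(d,p)//B3LYP-D3(BJ)/def2-SVP raises the barrier, counted from the reactant at its lowest located minimum, by 3.4 kcal/mol.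

What remains to ask about the barrier? Going from the gas phase to a conductor-like polarizable continuum model of acetonitrile at B3LYP-D3(BJ)/def2-SVP, in electronic energy, moves the barrier, counted from the reactant at its lowest located minimum, by 0.0 kcal/mol, which counts as about the same. Next, going from the gas phase to the SMD (solvation model based on density) continuum model of acetonitrile at B3LYP-D3(BJ)/def2-SVP, in electronic energy, moves the barrier, counted from the reactant at its lowest located minimum, by 0.3 kcal/mol, which counts as about the same. Then, going from the gas phase to a conductor-like polarizable continuum model of toluene at B3LYP-D3(BJ)/def2-SVP, in electronic energy, moves the barrier, counted from the reactant at its lowest located minimum, by 0.1 kcal/mol, which counts as about the same. Finally, going from the gas phase to the SMD (solvation model based on density) continuum model of toluene at B3LYP-D3(BJ)/def2-SVP, in electronic energy, moves the barrier, counted from the reactant at its lowest located minimum, by 0.1 kcal/mol, which counts as about the same.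

Where does the step lead? The path ends with a reaction energy of -38.3 kcal/mol in electronic energy between the minima at the two ends of the path at ωB97M-V/def2-TZVP//B3LYP-D3(BJ)/def2-SVP in the gas phase. Beside it stands a reaction energy of -36.6 kcal/mol in electronic energy between the minima at the two ends of the path at B3LYP-D3(BJ)/def2-SVP in the gas phase. The step also has a reaction energy of -36.3 kcal/mol in electronic energy between the separate, relaxed molecules of the two sides at ωB97M-V/def2-TZVP//B3LYP-D3(BJ)/def2-SVP in the gas phase. The blind forecast of -50.0 kcal/mol for the reaction energy in electronic energy between the separate, relaxed molecules of the two sides at ωB97M-V/def2-TZVP//B3LYP-D3(BJ)/def2-SVP in the gas phase lies 13.7 kcal/mol under the calculated value.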